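`COC(=O)C[C:1]1=[C:8](C)[CH2:4][N:3]=[N:6][CH2:2]1>>COC(=O)C[C:1]([C:8](C)=[CH2:4])=[CH2:2].[N:3]#[N:6]`

`CCOC(=O)[C:1]1=[C:8](C)[CH2:4][N:3]=[N:6][CH2:2]1>>CCOC(=O)[C:1]([C:8](C)=[CH2:4])=[CH2:2].[N:3]#[N:6]`

Taken from left to right as drawn, the one reaction is a retro-Diels-Alder loss of dinitrogen from a 3,6-dihydropyridazine to a diene and so is the other.

The single change between the two structures is the group on C1: the (methoxycarbonyl)methyl member carries a methyl ester on a methylene there, and the ethoxycarbonyl member carries an ethyl ester. The left-hand side of each reaction is one molecule, a six-membered ring with two neighbouring nitrogens joined by a double bond. The right-hand side is two molecules, an open-chain diene and dinitrogen. The same bonds change in both reactions. C4-N3 and C2-N6 break, which opens the ring and releases the two nitrogens. C4-C8 rises to a double bond, and so does C1-C2. C8-C1 drops to a single bond, and N6-N3 becomes a triple bond. The group stands on C1 on both sides of both reactions, so it sits on an atom whose bonds change, and that atom is next to C2, which loses its bond to N6. In the ethoxycarbonyl member the ester carbonyl carbon is bonded directly to C1. In the (methoxycarbonyl)methyl member the methylene stands between C1 and the ester carbonyl carbon, which puts that carbon one atom away from C1.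

The reaction energies compared are electronic ones, from the single level B3LYP-D3(BJ)/def2-SVP; one definition serves both members: right-hand side less left-hand side, taken between the separate, relaxed molecules of the two sides; lower means further towards the negative; at 1.0 kcal/mol or less apart, two reaction energies are too close to call; structures are not part of the comparison: reactants and products are the gas-phase ones in both media.

In the gas phase the (methoxycarbonyl)methyl member shows a reaction energy of -29.5 kcal/mol, the ethoxycarbonyl member one of -25.8 kcal/mol: the (methoxycarbonyl)methyl member is lower in reaction energy by 3.7 kcal/mol.

The reaction energies in a conductor-like polarizable continuum model of acetonitrile are -25.9 kcal/mol (the (methoxycarbonyl)methyl member) and -22.3 kcal/mol (the ethoxycarbonyl member), so that the (methoxycarbonyl)methyl member lies 3.6 kcal/mol lower.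

The ethoxycarbonyl member's reaction energy less the (methoxycarbonyl)methyl member's equals the energy of an exchange on paper, in which the ethoxycarbonyl member's reaction runs forwards and the (methoxycarbonyl)methyl member's backwards.

The step from the gas phase to the conductor-like model of acetonitrile changes the reaction energy of the (methoxycarbonyl)methyl member by +3.6 kcal/mol and that of the ethoxycarbonyl member by +3.5 kcal/mol; the difference was +3.7 kcal/mol and becomes +3.6 kcal/mol: a change of 0.1 kcal/mol.

For this class the count runs over 315 pairs, which draw on 253 reactions: the median shift of a reaction energy is 3.2 kcal/mol in size, the median change of a difference 0.4 kcal/mol; eight in ten differences change by 0.8 kcal/mol or less; ranking is possible in the gas phase for 240 pairs: in the conductor-like model of acetonitrile the ranking comes out the same in 221, opposite in 1, too close to call in 18; this pair was itself counted.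

For a pair of the class that was not counted, carry the difference in the gas phase over unchanged; eight times out of ten the difference in the conductor-like model of acetonitrile lies within 0.8 kcal/mol of that; of the 240 ranked pairs the ranking survives in 221; for a single reaction energy the median shift is 3.2 kcal/mol, two times the difference's 0.4 kcal/mol or more; the accuracy of the continuum model is not what these counts test.

Held against that rule, this pair's difference changes by 0.1 kcal/mol, within the rule's 0.8 kcal/mol; the (methoxycarbonyl)methyl member stays the lower member, in the gas phase and in the conductor-like model of acetonitrile.

How often such an estimate holds was counted on some computed cases of the class; for further cases it may hold less often.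

On the same geometries the more reliable ωB97M-V/def2-TZVP gives gas-phase reaction energies of -35.2 kcal/mol for the (methoxycarbonyl)methyl member and -31.8 kcal/mol for the ethoxycarbonyl member.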